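The diene `FC(F)(F)/[CH:2]=[CH:1]/[CH:9]=[CH2:7]` carries the trifluoromethyl group on C2, at one terminus of its four-carbon chain, and has a methylene end at C7. The aldehyde `c1cc(C[CH:8]=[O:5])co1` has C8 double-bonded to O5 and also bonded to a hydrogen and to a methylene group that links it to a furan ring. The step as drawn is `FC(F)(F)/[CH:2]=[CH:1]/[CH:9]=[CH2:7].c1cc(C[CH:8]=[O:5])co1>>FC(F)(F)[C@H:2]1[CH:1]=[CH:9][CH2:7][C@H:8](Cc2ccoc2)[O:5]1`. As drawn, from left to right, this step is a hetero-Diels-Alder reaction of a diene with a heterodienophile. Two bonds form, C7-C8 and C2-O5: the carbon bearing the trifluoromethyl group becomes bonded to the aldehyde oxygen, and the methylene end of the diene to the aldehyde carbon. C8-O5 drops to a single bond. C7-C9 drops to a single bond. C1-C2 drops to a single bond. C9-C1 rises to a double bond. The product holds a six-membered ring of O5, C2, C1, C9, C7 and C8.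

The saddle point and the minima on both sides were optimised at B3LYP-D3(BJ)/def2-SVP in the gas phase. At the saddle point the reacting atoms form a ring of six atoms, and the transition state is exo. Every other level here is a single point on those structures. How high is the barrier at the level of the geometry? What do the other levels give for the barrier and the reaction energy, and how large is each shift?

What follows is electronic energy at B3LYP-D3(BJ)/def2-SVP in the gas phase, with each barrier counted from the separated molecules, wherever nothing else is named. On this footing the step has a 20.2 kcal/mol barrier in electronic energy above the separated molecules at B3LYP-D3(BJ)/def2-SVP in the gas phase. From reactants to product, the calculation finds a reaction energy of -28.1 kcal/mol in electronic energy between the separate, relaxed molecules of the two sides at B3LYP-D3(BJ)/def2-SVP in the gas phase.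

Among the single points, one assigns the step a 22.1 kcal/mol barrier in electronic energy above the separated molecules at PBE0-D3(BJ)/def2-TZVP//B3LYP-D3(BJ)/def2-SVP in the gas phase. Its companion value for the reaction is a reaction energy of -30.1 kcal/mol in electronic energy between the separate, relaxed molecules of the two sides at PBE0-D3(BJ)/def2-TZVP//B3LYP-D3(BJ)/def2-SVP in the gas phase. As for the shift, from B3LYP-D3(BJ)/def2-SVP to PBE0-D3(BJ)/def2-TZVP//B3LYP-D3(BJ)/def2-SVP the barrier, counted from the separated molecules, rises by 1.9 kcal/mol; both barriers are in electronic energy in the gas phase.

Another single point brings a 26.4 kcal/mol barrier in electronic energy above the separated molecules at M06-2X/def2-TZVP//B3LYP-D3(BJ)/def2-SVP in the gas phase. The reaction itself comes out with a reaction energy of -28.5 kcal/mol in electronic energy between the separate, relaxed molecules of the two sides at M06-2X/def2-TZVP//B3LYP-D3(BJ)/def2-SVP in the gas phase. For this pair of levels, from B3LYP-D3(BJ)/def2-SVP to M06-2X/def2-TZVP//B3LYP-D3(BJ)/def2-SVP the barrier, counted from the separated molecules, rises by 6.2 kcal/mol; both barriers are in electronic energy in the gas phase.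

Two further single points share a functional and differ in basis set. The first of them assigns the step a 23.4 kcal/mol barrier in electronic energy above the separated molecules at ωB97X-D/def2-SVP//B3LYP-D3(BJ)/def2-SVP in the gas phase, and the reaction has a reaction energy of -34.1 kcal/mol in electronic energy between the separate, relaxed molecules of the two sides at ωB97X-D/def2-SVP//B3LYP-D3(BJ)/def2-SVP in the gas phase. Its shift is plain to state: from B3LYP-D3(BJ)/def2-SVP to ωB97X-D/def2-SVP//B3LYP-D3(BJ)/def2-SVP the barrier, counted from the separated molecules, rises by 3.2 kcal/mol; both barriers are in electronic energy in the gas phase. The second brings a 26.2 kcal/mol barrier in electronic energy above the separated molecules at ωB97X-D/6-311+G(d,p)//B3LYP-D3(BJ)/def2-SVP in the gas phase, and the reaction has a reaction energy of -28.0 kcal/mol in electronic energy between the separate, relaxed molecules of the two sides at ωB97X-D/6-311+G(d,p)//B3LYP-D3(BJ)/def2-SVP in the gas phase. For this last pair, from B3LYP-D3(BJ)/def2-SVP to ωB97X-D/6-311+G(d,p)//B3LYP-D3(BJ)/def2-SVP the barrier, counted from the separated molecules, rises by 6.0 kcal/mol; both barriers are in electronic energy in the gas phase.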